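A: When people quote the barrier of a step like this one, which number do they mean, given that I keep seeing several?

B: Let us begin with the structures and read them patiently. Look at the reaction as drawn: `c1c(cc(C(F)(F)F)[c:5](c1N)[O-:9])/C=C1/C(N(CC(CC)CC)C(=O)S1)=O.[CH3:6][Br:2]>>N1(CC(CC)CC)C(=O)S/C(=C\c2cc(C(F)(F)F)[c:5](c(N)c2)[O:9][CH3:6])C1=O.[Br-:2]`. On C5 of the benzene ring sits O9, which carries a formal negative charge, and the two ring carbons next to C5 bear an amino group and a trifluoromethyl group. C6 is the carbon of a methyl group, and it bears Br2. Between the two sides of the reaction, the bond O9-C6 forms and C6-Br2 breaks. On the product side, Br2 stands alone as bromide with the formal negative charge.

The step is an SN2 attack on an alkyl halide by an aryloxide.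

One saddle point lies between these two sides, and it can be quoted as several numbers, all correct. How high does it stand in bare electronic energy? What happens to that figure when the kind of energy changes? And what happens when the zero of the count moves?

We need a convention: barriers start from the separate molecules, in gas-phase electronic energy, except where stated. Both geometries and energies rest on OrbMol v2, a neural network potential. For our step this means a barrier of 13.4 kcal/mol in electronic energy above the isolated molecules. A single initial conformer lies behind the barrier.

Now change the kind of energy, going from the bare electronic energy to free energy, with its low modes treated after Grimme. In that treatment each vibration's entropy lies between that of a harmonic oscillator and that of a free rotor, and the softer the vibration, the closer to the rotor, while zero-point energy and enthalpy stay harmonic. The step then has a barrier of 25.5 kcal/mol in free energy (Grimme's treatment of low modes, at 298 K and 1 atm) above the isolated molecules. Free energy in place of electronic energy lifts the barrier from the separated molecules by 12.1 kcal/mol.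

What of the zero? For two partners there are two places to count from, and the calculation has both. Staying with electronic energy, the step has a barrier of 20.9 kcal/mol in electronic energy above the two partners' complex. From the two partners' complex the electronic barrier is 7.5 kcal/mol higher than from the separate molecules. In free energy, the count from that same zero gives a barrier of 22.4 kcal/mol in free energy above the complex of the two partners. The potential aims to copy ωB97M-V with def2-TZVPD.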